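`O=[C:8]1[N:9](CCC(F)F)[C:5](=O)[N:4]1CCC(F)F`

Notes to self on this small ring. Look at the drawing: C8 and C5 each carry a carbonyl oxygen, and N9 and N4 each carry the same chain, two methylene groups capped by a difluoromethyl group. The ring has four members, C8, N9, C5 and N4, with carbon and nitrogen alternating around it. The step as drawn: `O=[C:8]1[N:9](CCC(F)F)[C:5](=O)[N:4]1CCC(F)F>>O=[C:8]=[N:9]CCC(F)F.O=[C:5]=[N:4]CCC(F)F`. Two bonds break, N9-C5 and C8-N4. N9-C8 rises to a double bond, and N4-C5 rises to a double bond. Both products are the same molecule as drawn.

As drawn, from left to right, this step is an uncatalysed cycloreversion of an isocyanate dimer (a 1,3-diazetidine-2,4-dione), computed in the gas phase.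

The saddle point and the minima on both sides were optimised at B3LYP-D3(BJ)/def2-SVP, and every other level here is a single point on those structures. So what is open: how high is the barrier at that level, what is the reaction energy, and by how much does each number differ from one level to the next?

Convention for these notes: the level is B3LYP-D3(BJ)/def2-SVP in the gas phase, the energies are given in electronic energy and a barrier is counted from the reactant at its lowest located minimum, unless something else is named. The climb to the saddle point comes out as a barrier of 35.5 kcal/mol at B3LYP-D3(BJ)/def2-SVP in the gas phase, in electronic energy, above the reactant at its lowest located minimum. For the whole step the calculation has a reaction energy of 17.6 kcal/mol at B3LYP-D3(BJ)/def2-SVP in the gas phase, in electronic energy, between the separate, relaxed molecules of the two sides.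

Now the first single point, B3LYP/6-31G(d). The saddle point here stands at a barrier of 34.0 kcal/mol at B3LYP/6-31G(d)//B3LYP-D3(BJ)/def2-SVP in the gas phase, in electronic energy, above the reactant at its lowest located minimum. Beside that barrier comes a reaction energy of 9.2 kcal/mol at B3LYP/6-31G(d)//B3LYP-D3(BJ)/def2-SVP in the gas phase, in electronic energy, between the separate, relaxed molecules of the two sides. With B3LYP-D3(BJ)/def2-SVP as the reference, B3LYP/6-31G(d)//B3LYP-D3(BJ)/def2-SVP gives a barrier, counted from the reactant at its lowest located minimum, that is 1.5 kcal/mol lower, in electronic energy in the gas phase.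

Next is B3LYP-D3(BJ)/6-31G(d), on the same basis set as the previous entry. The calculation now has a barrier of 33.9 kcal/mol at B3LYP-D3(BJ)/6-31G(d)//B3LYP-D3(BJ)/def2-SVP in the gas phase, in electronic energy, above the reactant at its lowest located minimum. For the two sides of the step there is a reaction energy of 17.3 kcal/mol at B3LYP-D3(BJ)/6-31G(d)//B3LYP-D3(BJ)/def2-SVP in the gas phase, in electronic energy, between the separate, relaxed molecules of the two sides. With B3LYP-D3(BJ)/def2-SVP as the reference, B3LYP-D3(BJ)/6-31G(d)//B3LYP-D3(BJ)/def2-SVP gives a barrier, counted from the reactant at its lowest located minimum, that is 1.6 kcal/mol lower, in electronic energy in the gas phase.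

The final entry brings another functional and another basis set: PBE0-D3(BJ)/def2-TZVP. The step now needs a barrier of 36.6 kcal/mol at PBE0-D3(BJ)/def2-TZVP//B3LYP-D3(BJ)/def2-SVP in the gas phase, in electronic energy, above the reactant at its lowest located minimum. Its two sides stand at a reaction energy of 15.7 kcal/mol at PBE0-D3(BJ)/def2-TZVP//B3LYP-D3(BJ)/def2-SVP in the gas phase, in electronic energy, between the separate, relaxed molecules of the two sides. With B3LYP-D3(BJ)/def2-SVP as the reference, PBE0-D3(BJ)/def2-TZVP//B3LYP-D3(BJ)/def2-SVP gives a barrier, counted from the reactant at its lowest located minimum, that is 1.1 kcal/mol higher, in electronic energy in the gas phase.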